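`CC(=O)O[C:6](/[CH:8]=[CH:5]/CCC[CH:1]=[CH2:3])=[CH2:9]`

Notes to self, reading the drawing: an acetoxy group sits on C6, C9 and C3 are bare methylene ends, and C5 and C1 each carry one hydrogen and one end of a chain of three methylene groups. The step as drawn is `CC(=O)O[C:6](/[CH:8]=[CH:5]/CCC[CH:1]=[CH2:3])=[CH2:9]>>CC(=O)O[C:6]1=[CH:8][C@H:5]2CCC[C@@H:1]2[CH2:3][CH2:9]1`. The step drawn here, read from left to right, is an intramolecular Diels-Alder reaction. On the left stands a single open chain. C9 is double-bonded to C6, C6 is single-bonded to C8, and C8 is double-bonded to C5, with that last double bond drawn E. The tether leads from C5 to C1, and C1 is double-bonded to C3. On the right stands a bicycle, a six-membered ring fused to a five-membered ring. New on the product side are the single bonds C5-C1 and C9-C3. C5-C8 drops to a single bond. C6-C9 drops to a single bond. C1-C3 drops to a single bond. C8-C6 rises to a double bond. The ring with that double bond holds C6, C8, C5, C1, C3 and C9. The other ring is C5, C1 and the tether. C5 and C1 are the fusion atoms, and both are drawn as stereocentres. C3 and C9 are now ring methylene groups. One set of geometries, optimised at B3LYP-D3(BJ)/def2-SVP, serves both levels; by reaction energy is meant the difference between the reactant and the product, each at its lowest located minimum; electronic energies in the gas phase are used throughout. The reaction energy of this step is -29.4 kcal/mol at B3LYP/def2-SVP, -34.0 kcal/mol at B3LYP-D3(BJ)/def2-SVP; that is a shift of -4.6 kcal/mol. Within the class, over 360 counted steps, shifts run from -7.7 kcal/mol to -2.5 kcal/mol in eight cases of ten, with a median of -5.7 kcal/mol; among those counted, this step lies inside that span. As to a further step of the class, its reaction energy at B3LYP/def2-SVP less 5.7 kcal/mol stands for the one at B3LYP-D3(BJ)/def2-SVP, with a margin of 3.2 kcal/mol (how far the span above reaches from its median); the margin tells how well the one level can stand in for the other in this class, not how accurate either is. This step by the rule: -29.4 kcal/mol less 5.7 kcal/mol comes to -35.1 kcal/mol, against -34.0 kcal/mol at B3LYP-D3(BJ)/def2-SVP; the difference, 1.1 kcal/mol, is inside the margin.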